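The bonds to be broken in `C[C@H:7]1[CH:3]=[C:4](C(F)F)[CH2:8][S:1]1(=O)=O>>C/[CH:7]=[CH:3]/[C:4](C(F)F)=[CH2:8].O=[S:1]=O` are C7-S1 and C8-S1, the two links that hold sulfur in its ring, and three carbon-carbon bonds change among four carbons: C7-C3 rises to a double bond, C4-C8 rises to a double bond, and C3-C4 drops to a single bond. On the left stands a five-membered ring made up of S1, C7, C3, C4 and C8, with its one carbon-carbon double bond drawn between C3 and C4. On the right stand two separate molecules, an open-chain diene and sulfur dioxide. The step drawn here, read from left to right, is a cheletropic loss of sulfur dioxide from a 3-sulfolene to a diene.

Read atom by atom, the drawn structures give the following account. S1 carries two oxygen atoms, each drawn with a double bond, and these two sulfur-oxygen bonds appear unchanged in the sulfur dioxide on the right. The two carbons attached to S1 differ as drawn. C7 carries a methyl group and one hydrogen, and it is a stereocentre in the ring. C8 is a methylene carbon with two hydrogens. The ring is therefore unsymmetrical at the two bonds that break.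

The other two ring atoms differ as well. C3 carries one hydrogen and stands next to C7. C4 carries the difluoromethyl group, a carbon with one hydrogen and two fluorine atoms, and it stands between C3 and C8. The difluoromethyl group thus sits on the carbon next to the methylene end, and the methyl group sits on the carbon attached to C3.

In the diene, the chain runs from the methyl group through C7, C3 and C4 to C8. C8 has become a terminal methylene end, and C7 carries the methyl group and one hydrogen at the other end of the diene. The double bond C7-C3 is drawn trans, with the methyl group and C4 on opposite sides of it. The difluoromethyl group stays on C4, now at an inner carbon of the diene. Sulfur leaves as a molecule of its own, and S1 has no bond to carbon on the right.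

Counted from the minimum at the reactant end of the path, the energies are electronic, at B3LYP-D3(BJ)/def2-SVP in the gas phase; how far a bond has come is measured by the share made of its change in Wiberg bond order from end to end of the path. 19.2 kcal/mol up to the saddle point, +0.5 kcal/mol from end to end of the path. The saddle point in numbers: C7-S1 2.45 Å (bond order 0.28) and C8-S1 2.18 Å (bond order 0.42). On the mean the two breaking bonds have come 54% of their way at the saddle point; the 408 steps of its class computed alike show a median of 54%, eight of ten between 50% and 58%: this step lies inside that span. Up to a reaction energy of +1.1 kcal/mol, their median, these steps make up the half with the lower reaction energies, with saddle points at a median of 54%; the other half at 55%: within a point of each other: in this class the two halves do not part; this step is of the half with the lower reaction energies. Beside two other classes computed alike, from the most downhill on, each with its median reaction energy and the median of how far the bonds have come at its saddle points: a 1,3-dipolar cycloaddition of a nitrile imine to an alkyne, 149 steps: -107.9 kcal/mol, 15%; a transfer of two hydrogens from formic acid to an imine, drawn as one step, 37 steps: -17.3 kcal/mol, 50%; this step's class, 408 steps: +1.1 kcal/mol, 54%. In this step's class the bonds have come within 4 points of the class's median in eight of ten or more of the steps: so much to allow for on a next step of the class. On the same geometries the more reliable ωB97M-V/def2-TZVP gives this step a barrier of 32.5 kcal/mol and a reaction energy of +13.5 kcal/mol. At ωB97M-V/def2-TZVP the median reaction energy for this step's class would be about +14 kcal/mol in place of +1.1 kcal/mol.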